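`CC(C)[n:4]1[n:7][n:1][c:9](-c2ccccc2)[n:6]1`

Take the bonds C9-N1 and N4-N7: are they made or broken in this step? Read it off the drawing: `CC(C)[n:4]1[n:7][n:1][c:9](-c2ccccc2)[n:6]1>>CC(C)[N-:4][N+:6]#[C:9]c1ccccc1.[N:7]#[N:1]`. The step drawn here, read from left to right, is a loss of dinitrogen from a 2-substituted tetrazole to a nitrile imine. Both bonds are broken, and you will find no new bond between atoms that were apart on the left. What is the molecule on the left? It is a five-membered ring of four nitrogens and one carbon, running N4, N7, N1, C9, N6 and closing back to N4. What sits on those ring atoms? N4 carries an isopropyl group, joined through the central carbon of that group, and C9 carries a phenyl group. N7, N1 and N6 carry no substituent. And the right-hand side? You have two separate molecules there. One is dinitrogen, with N7 and N1 joined by a triple bond. The other is the nitrile imine, an open chain running from N4 through N6 to C9, with the isopropyl group at its N4 end and the phenyl group at its C9 end. In that chain, N4 is drawn with a negative formal charge, N6 with a positive one, and C9-N6 is a triple bond. The comparison is of electronic energies in the gas phase; each reaction energy is taken between the separate, relaxed molecules of the two sides; one set of geometries, optimised at B3LYP-D3(BJ)/def2-SVP, serves both levels. This step's reaction energy is 24.4 kcal/mol at B3LYP/def2-SVP and 28.4 kcal/mol at B3LYP-D3(BJ)/def2-SVP; that is a shift of +4.0 kcal/mol. Over 274 counted steps of this class, the median shift is +3.6 kcal/mol, with eight of ten between +2.9 kcal/mol and +4.3 kcal/mol; this step is among those counted and lies inside that span. For a further step in this class, add 3.6 kcal/mol to its reaction energy at B3LYP/def2-SVP to estimate the one at B3LYP-D3(BJ)/def2-SVP, give or take 0.7 kcal/mol, as far as that span reaches from the median; it is the shift's spread that the margin measures: how near either level comes to the true value is another matter. This step by the rule: 24.4 kcal/mol plus 3.6 kcal/mol comes to 28.0 kcal/mol; the calculation at B3LYP-D3(BJ)/def2-SVP has 28.4 kcal/mol, a gap of 0.4 kcal/mol, inside the margin.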